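Bonds to make and break, by atom label, in this reaction: `Clc1ccc([N:3]=[N+:7]=[N-:5])cc1.C/[CH:8]=[CH:4]/C=O>>C[C@@H:8]1[N:3](c2ccc(Cl)cc2)[N:7]=[N:5][C@H:4]1C=O`. As drawn, from left to right, this step is a 1,3-dipolar cycloaddition of an azide to an alkene.

Two bonds form: N3-C8 and N5-C4. N3-N7 drops to a single bond, and C8-C4 drops to a single bond. No atom leaves; every atom of the two reactants ends up in the product.

The azide is para-chlorophenyl azide, `[N-:5]=[N+:7]=[N:3]c1ccc(Cl)cc1`. Its three nitrogens stand in a chain. N3 carries the aryl ring, N7 in the middle is drawn with a formal plus charge, and N5 at the end is drawn with a formal minus charge and carries no substituent. The chlorine sits on the ring carbon para to N3.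

The alkene is crotonaldehyde, `C/[CH:8]=[CH:4]/C=O`, with a trans double bond between C8 and C4. C8 carries the methyl group and one hydrogen. C4 carries the formyl group and one hydrogen, with the formyl carbon bonded directly to C4. So the aryl-bearing end of the azide, N3, pairs with the methyl-bearing carbon, and the bare end, N5, pairs with the formyl-bearing carbon.

At the transition state the reacting atoms form a ring of five atoms, and the formyl C=O is s-cis to the reacting C8-C4 double bond.

The product, `C[C@H:8]1[C@H:4](C=O)[N:5]=[N:7][N:3]1c1ccc(Cl)cc1`, is a triazoline with no formal charges. What is new in it is a five-membered ring of N3, N7, N5, C4 and C8, in which N3 keeps its aryl ring, C8 its methyl group and C4 its formyl group. C4 and C8 are now stereocentres.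

On geometries from B3LYP-D3(BJ)/def2-SVP throughout: electronic energies in the gas phase, with barriers from the separated molecules. 12.1 kcal/mol at B3LYP-D3(BJ)/def2-SVP, 18.5 kcal/mol at ωB97M-V/def2-TZVP: this step's barrier moves by +6.4 kcal/mol between the two. For that change the class's median is +6.3 kcal/mol over 443 steps computed alike; eight of ten lie between +5.4 kcal/mol and +7.2 kcal/mol; this step lies inside that span. For a next step of this class computed alike: add the class's median to the barrier at B3LYP-D3(BJ)/def2-SVP and allow for 0.9 kcal/mol: so near the sum came to the barrier at ωB97M-V/def2-TZVP in eight of ten or more of these steps. Tried on this step: 18.4 kcal/mol expected, 18.5 kcal/mol found at ωB97M-V/def2-TZVP: off by 0.1 kcal/mol, inside the allowance.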